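Which bonds have to be made and broken, label by label, in `CO[CH:5]=[C:8]=O.C[C:4](F)=[C:1]=O>>CO[C@@H:5]1[C:8](=O)[C@@:4](C)(F)[C:1]1=O`?

The step drawn here, read from left to right, is a [2+2] cycloaddition of two ketenes to a cyclobutane-1,3-dione.

C5-C1 and C8-C4 are the new bonds on the product side. C5-C8 drops to a single bond, and C4-C1 drops to a single bond. No pair of bonded atoms comes apart entirely in the drawing: the two double bonds each lose one bond, and the two new single bonds link the molecules.

On the left, `CO[CH:5]=[C:8]=O` is a ketene with a methoxy group and a hydrogen on its end carbon, C5; its central carbon, C8, carries the double bond to oxygen. Its partner, `C[C:4](F)=[C:1]=O`, is a ketene with a methyl group and a fluorine on its end carbon, C4; its central carbon is C1. Each new bond joins the end carbon of one ketene to the central carbon of the other: C5 pairs with C1, and C4 pairs with C8.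

On the right, `CO[C@H:5]1[C:1](=O)[C@:4](C)(F)[C:8]1=O` is one molecule with a four-membered all-carbon ring, running C5, C8, C4, C1. C8 and C1 are its two ketone carbons, and C5 and C4 lie between them. The methoxy group stays on C5, and the methyl group and fluorine stay on C4. The product drawing specifies a configuration at both C5 and C4.

A single level serves throughout, B3LYP-D3(BJ)/def2-SVP in the gas phase, for geometries and harmonic frequencies too; the class is one in which two molecules become one; a reaction energy here is the product side's energy less the reactant side's, taken between the separate, relaxed molecules of the two sides.

In electronic energy the reaction energy is -42.8 kcal/mol, with zero-point energy -39.4 kcal/mol: this step's correction comes to +3.4 kcal/mol.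

The correction is a change in zero-point energy, the energy that every vibration keeps even at absolute zero: where two molecules join, part of their translation and rotation turns into new vibrations, which add to the product side's zero-point energy.

Taking every class together, over 22,029 computed steps in which two molecules become one, none larger than 28 non-hydrogen atoms, the median correction is +4.5 kcal/mol, four in five from +3.4 kcal/mol to +5.6 kcal/mol; a step of an unknown class can go by this: add 4.5 kcal/mol to its electronic reaction energy, give or take 1.1 kcal/mol. That count is mostly of cycloadditions, though, and a whole class of any kind can lie outside its margin.

Within the class, over 52 counted steps, the correction has its median at +3.4 kcal/mol; +3.2 kcal/mol to +3.7 kcal/mol holds four of five; this step lies inside that range.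

Knowing the class sharpens the estimate: add 3.4 kcal/mol to the electronic reaction energy of a further step to reach the one with zero-point energy, margin 0.3 kcal/mol (how far that range reaches from its median); both margins are on the correction between the two kinds of energy, neither on the level's own error.

Here the rule by the count of molecules yields -38.3 kcal/mol and the calculation -39.4 kcal/mol: a gap of 1.1 kcal/mol, inside that rule's margin of 1.1 kcal/mol.

With the class's median, -42.8 kcal/mol plus 3.4 kcal/mol, the estimate for this step, -39.4 kcal/mol, meets the computed value to the tenth; the nearer estimate is the class's.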